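Let us start with what we can read off the board. We have two azides on a pyridine ring, the bromo member `[N-:3]=[N+:2]=[N:7][c:8]1[n:6]cccc1Br` and the ethyl member `CCc1ccc[n:6][c:8]1[N:7]=[N+:2]=[N-:3]`. In both, the azide chain N7, N2, N3 is attached to C8, and C8 is the ring carbon directly beside the ring nitrogen N6. We write the step for the bromo member as `Brc1ccc[n:6][c:8]1[N:7]=[N+:2]=[N-:3]>>Brc1ccc[n:6]2[n:3][n:2][n:7][c:8]12`, and the ethyl member carries the same labels on its reacting atoms. The product of each has a new five-membered ring of four nitrogens and one carbon, fused to the six-membered ring. The one change is the group on the other ring carbon beside C8: bromine in one member, ethyl in the other. That group sits next to C8, one of the reacting atoms.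

What should such a change do? The forecaster reasoned that bromine would draw electron density away by induction and leave N6 a poorer nucleophile. The forecaster thought the ethyl group would donate weakly and make N6 a slightly better one. The forecaster concluded that the electronic effect would dominate and that the ethyl member would have the lower barrier. It also guessed at the size of the gap between the two barriers, reasoning from the distance between the substituent and the reacting nitrogen.

For energies, our convention: barriers are counted from the reactant at its lowest located minimum; unless something else is named they are given in electronic energy, in the gas phase, at ωB97M-V/def2-TZVP//B3LYP-D3(BJ)/def2-SVP. The direction comes next: the blind forecast that the ethyl member would have the lower barrier holds: the barrier in electronic energy above the reactant at its lowest located minimum at ωB97M-V/def2-TZVP//B3LYP-D3(BJ)/def2-SVP in the gas phase for the bromo member, 20.4 kcal/mol, is higher than that for the ethyl member, 19.3 kcal/mol. As for its size, the blind forecast of 1.5 kcal/mol for the gap by which the ethyl member would lie below the other, both barriers taken in electronic energy above the reactant at its lowest located minimum at ωB97M-V/def2-TZVP//B3LYP-D3(BJ)/def2-SVP in the gas phase, came out 0.4 kcal/mol too large, which counts as a hit. Written from one member to the other, the barrier in electronic energy above the reactant at its lowest located minimum at ωB97M-V/def2-TZVP//B3LYP-D3(BJ)/def2-SVP in the gas phase of the bromo member lies 1.1 kcal/mol above that of the ethyl member.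

Now we go to the two transition states. Bond orders are Wiberg bond orders in the IAO basis, at B3LYP-D3(BJ)/def2-SVP. The bond we ask about is N6-N3, the new bond between the ring nitrogen and the azide end. Across the pair, the share of its change in bond order that N6-N3 has made at the transition state of the ethyl member, 35%, and that at the transition state of the bromo member, 37%, are about the same. Where does each member stand along its path? The transition state is early in both members.

Now the far end of the step. What does each member come to once the new ring is closed? The reaction energy in electronic energy between the separate, relaxed molecules of the two sides at ωB97M-V/def2-TZVP//B3LYP-D3(BJ)/def2-SVP in the gas phase for the bromo member, -3.7 kcal/mol, is higher than that for the ethyl member, -6.1 kcal/mol.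

One more question for the board: how far does the difference in barrier hang on the method? Here are the two barriers again, from the method that gave us the geometries. The barrier in electronic energy above the reactant at its lowest located minimum at B3LYP-D3(BJ)/def2-SVP in the gas phase for the bromo member, 21.0 kcal/mol, is higher than that for the ethyl member, 19.5 kcal/mol.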